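The question: for `C[Si](C)(C)[N:2]=[N+:6]=[N-:7].OC[C:4]#[CH:8]>>C[Si](C)(C)[n:2]1[n:6][n:7][c:4](CO)[cH:8]1`, which bonds change between the labelled atoms, what stands at the reacting atoms, and how high is the barrier of this step?

Two bonds have to be made, N2-C8 and N7-C4, and no bond has to be broken outright. Three bonds stay in place with their order reduced: N2-N6, N6-N7 and C8-C4. As drawn, from left to right, this step is a 1,3-dipolar cycloaddition of an azide to an alkyne.

The azide is trimethylsilyl azide, `C[Si](C)(C)[N:2]=[N+:6]=[N-:7]`. Its three nitrogens form an unbranched chain, N2, N6, N7. N2 is the end nitrogen bonded to silicon, and the silicon carries three methyl groups. N6 is the middle nitrogen, with a formal positive charge, and N7 is the free end, with a formal negative charge. N2 is joined to N6 by a double bond, and N6 is joined to N7 by a double bond as well. The alkyne is propargyl alcohol, `[CH:8]#[C:4]CO`. Its triple bond is C8-C4. C8 is the terminal carbon and carries one hydrogen. C4 is the inner carbon and carries the hydroxymethyl group, whose hydroxyl group is untouched in this step.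

Each end of the azide chain is joined to one end of the alkyne: N2 to C8, N7 to C4. The product, `C[Si](C)(C)[n:2]1[cH:8][c:4](CO)[n:7][n:6]1`, holds a new five-membered ring, a triazole. The formal charges of the azide are gone, and N6 and N7 carry no substituent. N2 keeps the trimethylsilyl group, C8 its hydrogen and C4 the hydroxymethyl group.

Barriers from the separated molecules, in electronic energy, in the gas phase, on geometries optimised at B3LYP-D3(BJ)/def2-SVP. -5.9 kcal/mol: by so much this step's barrier moves from B3LYP/def2-SVP, 19.6 kcal/mol, to B3LYP-D3(BJ)/def2-SVP, 13.7 kcal/mol. For that change the class's median is -6.6 kcal/mol over 125 steps computed alike; eight of ten lie between -8.0 kcal/mol and -5.2 kcal/mol; this step lies inside that span. The barrier at B3LYP/def2-SVP with the class's median added came within 1.4 kcal/mol of the barrier at B3LYP-D3(BJ)/def2-SVP in eight of ten or more of these steps: allow for as much on a next step of the class. On this step itself 19.6 kcal/mol with the median added gives 13.0 kcal/mol, 0.7 kcal/mol from the 13.7 kcal/mol at B3LYP-D3(BJ)/def2-SVP: within that allowance.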